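`CO[C@@H:8]1[CH:3]=[CH:4][S:1]1>>CO/[CH:8]=[CH:3]/[CH:4]=[S:1]`

`Brc1ccc([C@@H:8]2[CH:3]=[CH:4][S:1]2)cc1>>Brc1ccc(/[CH:8]=[CH:3]/[CH:4]=[S:1])cc1`

Each of the two reactions drawn here, read from left to right, is a four-electron ring opening of a 2H-thiete.

The single change between the two structures is the group on C8: the methoxy member carries a methoxy group there, bound through its oxygen, and the 4-bromophenyl member carries a benzene ring, bound through the carbon para to its bromine. Each reactant is a four-membered ring of one sulfur atom and three carbon atoms. In both members, C4-C3 is the ring double bond, S1 is joined to C4 and to C8, and C8 is the saturated ring carbon, a stereocentre that bears one hydrogen besides its group. The one bond that breaks is S1-C8, and no bond forms between atoms that were unconnected. In the same step, S1-C4 rises to a double bond, C3-C8 rises to a double bond and C4-C3 drops to a single bond. The changed group therefore sits directly on a reacting atom: C8 is an end of the breaking bond and an end of the new double bond. Each product is an open-chain thioaldehyde, with S1 doubly bonded to C4 at one terminus and the changed group on C8 at the other. Its C3-C8 double bond is drawn trans.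

No structure is optimised anew in the solvent model: the geometries are the gas-phase ones; two barriers that lie 1.0 kcal/mol or less apart count as too close to call; both members' barriers are counted from the reactant at its lowest located minimum; all barriers here are electronic energies from one level, B3LYP-D3(BJ)/def2-SVP. The methoxy member comes to a barrier of 8.4 kcal/mol in the gas phase, the 4-bromophenyl member to one of 14.5 kcal/mol; the methoxy member's is the lower by 6.1 kcal/mol. In a conductor-like polarizable continuum model of acetonitrile the barrier is 5.8 kcal/mol for the methoxy member and 13.0 kcal/mol for the 4-bromophenyl member: the methoxy member has the lower barrier, by 7.2 kcal/mol. Set against the gas phase, the conductor-like model of acetonitrile moves the methoxy member's barrier by -2.6 kcal/mol and the 4-bromophenyl member's by -1.5 kcal/mol; the gap between the two, counted as the 4-bromophenyl member's barrier less the methoxy member's, changes from +6.1 kcal/mol to +7.2 kcal/mol, by 1.1 kcal/mol. Taking the counted pairs of the class together, 114 pairs of 91 reactions, the sizes of the moves have these medians: 1.2 kcal/mol for a barrier, 0.4 kcal/mol for a gap; for eight of ten gaps the move is 0.9 kcal/mol or less; the order that is called in the gas phase, in 72 pairs, stands in the conductor-like model of acetonitrile in 67, is turned round in none and is too close to call in 5; the count takes in this pair too. If a further pair of this class is in question, what the gap is in the gas phase serves as the estimate in the conductor-like model of acetonitrile, and eight of ten stay within 0.9 kcal/mol of that; the barriers themselves move at least twice as far: 1.2 kcal/mol in the median against 0.4 kcal/mol; what is counted is what the change of medium does to a pair's gap, not the error of the continuum model. Worked on this pair: a move of 1.1 kcal/mol, beyond the allowance of 0.9 kcal/mol; and the order stands: the lower barrier is the methoxy member's in the gas phase and in the conductor-like model of acetonitrile.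

How often such an estimate holds was counted on some computed cases of the class; for further cases it may hold less often.

With the geometries unchanged, a better level, ωB97M-V/def2-TZVP, gives gas-phase barriers of 13.5 kcal/mol for the methoxy member and 22.3 kcal/mol for the 4-bromophenyl member.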